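The bonds at stake are labelled in `COc1cccc([CH2:1][CH2:2][Se@:5](C)=[O:8])c1>>COc1cccc([CH:1]=[CH2:2])c1.C[Se:5][OH:8]`: H1-O8 has to be made, and H1-C1 and C2-Se5 have to be broken. The step drawn here, read from left to right, is a selenoxide syn elimination. The reactant has one selenium atom, Se5, drawn as a stereocentre. It bears a methyl group, a double bond to O8 and a single bond to C2. C2 is a methylene carbon between Se5 and C1. C1 is a methylene carbon too, bonded to the benzene ring, and H1 is one of its two hydrogens. The ring has a methoxy group meta to the chain. H1 passes from C1 to O8. Se5-O8 drops to a single bond, C1-C2 rises to a double bond, and the alkene product is a styrene. In it, C1 bears one hydrogen and the ring, and C2 bears two hydrogens. The second product is a selenenic acid, with a methyl group and a hydroxyl group on Se5. One reactant molecule gives two product molecules, and no atom carries a formal charge on either side. Every barrier here is an electronic energy at B3LYP-D3(BJ)/def2-SVP; every structure stays as optimised in the gas phase; a solvent model changes the energy alone; each barrier stands above the reactant at its lowest located minimum. This step's barrier is 20.3 kcal/mol in the gas phase and 20.7 kcal/mol in a conductor-like polarizable continuum model of toluene; the shift with the change of medium is +0.4 kcal/mol. Looking at all 134 counted steps of this class, the same change of medium shifts the barrier by +1.1 kcal/mol in the median, and by +0.4 kcal/mol to +1.5 kcal/mol in eight of ten; this step is one of the counted; it lies at the lower edge of that span. Where a further step of this class comes in, add 1.1 kcal/mol to the value in the gas phase, and the result estimates that step's barrier in the conductor-like model of toluene; that estimate has a margin of 0.7 kcal/mol (so far does the span reach from its median); the margin tells how well the one medium's barrier can stand in for the other's, nothing on the continuum model's accuracy; more than half of the median shift is margin here (0.7 kcal/mol of 1.1 kcal/mol): the direction carries to a further step, the size much less so. Taking this step as the case, 20.3 kcal/mol plus 1.1 kcal/mol is 21.4 kcal/mol, and the calculation in the conductor-like model of toluene has 20.7 kcal/mol, and that leaves 0.7 kcal/mol, inside the margin; with nothing added the gap would be 0.4 kcal/mol: on this step the rule does worse than leaving the barrier as it is.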